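`CO[c:5]1[cH:8][cH:3]o[cH:1]1.CNC(=O)[CH:2]=[CH2:7]`

Six atoms make up the ring in which the bonds change at the saddle point: C1, C5, C8 and C3 of the furan `COc1ccoc1`, and C2 and C7 of the acrylamide `C=CC(=O)NC`. With labels the whole step is `CO[c:5]1[cH:8][cH:3]o[cH:1]1.CNC(=O)[CH:2]=[CH2:7]>>CNC(=O)[C@H:2]1[C@H:3]2O[C@H:1]([C:5](OC)=[CH:8]2)[CH2:7]1`.

What does each atom do? C3 and C1 are the two ring carbons next to the furan oxygen. C3-C2 forms and C1-C7 forms. Between them, C3-C8 drops to a single bond, C5-C1 drops to a single bond, and C8-C5 rises to a double bond. In the alkene, C2-C7 drops to a single bond. The methoxy group stays on C5, the amide group on C2, and the oxygen ends as a bridge between C1 and C3 in `CNC(=O)[C@@H]1C[C@@H]2O[C@H]1C=C2OC`. The saddle point that was located is the exo one, with the acrylamide s-cis.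

Where do the structures come from? The saddle point and the minima on both sides were optimised at B3LYP-D3(BJ)/def2-SVP in the gas phase. Every other level named below is a single point on those structures.

Two questions are open. How high is the barrier? And how much of that answer belongs to the level at which it is asked? To fix the convention: what follows is electronic energy at B3LYP-D3(BJ)/def2-SVP in the gas phase wherever nothing else is named, with each barrier counted from the separated molecules.

The shifts come before the barriers, beginning with the levels that share their name with the geometry's own. For the level of the plain name and the other basis set, going from B3LYP-D3(BJ)/def2-SVP to B3LYP/6-31G(d)//B3LYP-D3(BJ)/def2-SVP, in electronic energy in the gas phase, raises the barrier, counted from the separated molecules, by 7.4 kcal/mol.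

What happens when the dispersion term is kept and only the basis set is exchanged? Here going from B3LYP-D3(BJ)/def2-SVP to B3LYP-D3(BJ)/6-31G(d)//B3LYP-D3(BJ)/def2-SVP, in electronic energy in the gas phase, moves the barrier, counted from the separated molecules, by 0.6 kcal/mol, which counts as about the same.

Next comes the Minnesota level. In this case going from B3LYP-D3(BJ)/def2-SVP to M06-2X/6-31G(d)//B3LYP-D3(BJ)/def2-SVP, in electronic energy in the gas phase, moves the barrier, counted from the separated molecules, by 0.4 kcal/mol, which counts as about the same.

One level remains, and it keeps the basis set of the optimisation. For it, going from B3LYP-D3(BJ)/def2-SVP to PBE0-D3(BJ)/def2-SVP//B3LYP-D3(BJ)/def2-SVP, in electronic energy in the gas phase, lowers the barrier, counted from the separated molecules, by 3.7 kcal/mol.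

Now the barriers themselves, for the approach of C2 to C3 and of C7 to C1 through the exo saddle point. In the calculation, on the geometries optimised at B3LYP-D3(BJ)/def2-SVP, the saddle point's and those of the minima on both sides, the barrier in electronic energy above the separated molecules in the gas phase comes to 13.6 kcal/mol at B3LYP-D3(BJ)/def2-SVP, 21.0 kcal/mol at B3LYP/6-31G(d), 13.0 kcal/mol at B3LYP-D3(BJ)/6-31G(d), 14.0 kcal/mol at M06-2X/6-31G(d) and 9.9 kcal/mol at PBE0-D3(BJ)/def2-SVP.

What does the ring closure give back once both new bonds are made? At the geometry's own level the calculation finds a reaction energy in electronic energy between the separate, relaxed molecules of the two sides at B3LYP-D3(BJ)/def2-SVP in the gas phase that comes to -19.0 kcal/mol. The single point of the plain name has a reaction energy in electronic energy between the separate, relaxed molecules of the two sides at B3LYP/6-31G(d)//B3LYP-D3(BJ)/def2-SVP in the gas phase that comes to -13.1 kcal/mol. With the dispersion term in place there is a reaction energy in electronic energy between the separate, relaxed molecules of the two sides at B3LYP-D3(BJ)/6-31G(d)//B3LYP-D3(BJ)/def2-SVP in the gas phase that comes to -21.2 kcal/mol. The Minnesota level yields a reaction energy in electronic energy between the separate, relaxed molecules of the two sides at M06-2X/6-31G(d)//B3LYP-D3(BJ)/def2-SVP in the gas phase that comes to -25.1 kcal/mol. The remaining level comes with a reaction energy in electronic energy between the separate, relaxed molecules of the two sides at PBE0-D3(BJ)/def2-SVP//B3LYP-D3(BJ)/def2-SVP in the gas phase that comes to -28.3 kcal/mol.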